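I look at what is drawn. The furan ring of `Br[c:8]1[cH:9][cH:2]o[cH:4]1` has its oxygen between C2 and C4, and bromine stands on C8, right next to C4. The partner `O=C/[CH:5]=[CH:3]/C(F)(F)F` carries the aldehyde on C5 and the trifluoromethyl group on C3. The partner `O=C/[CH:5]=[CH:3]/Cl` is the same chain with chlorine on C3. That is the whole change. Two bonds form: C2-C3 and C4-C5. C3-C5 drops to a single bond, C2-C9 and C8-C4 drop to single bonds, and C9-C8 rises to a double bond. So the varied group stands directly on an atom that gains a bond.

What would that group do? The forecaster reasoned that the aldehyde would pull density out of C3-C5. It argued that the trifluoromethyl group would add to this pull and would have no lone pair to give back. It reasoned that chlorine would withdraw as well, but that its lone pairs would push density back toward C3. The forecaster concluded that C3 should be the more depleted carbon in the trifluoromethyl member. The forecaster expected the trifluoromethyl member to have the lower barrier, and it guessed a definite gap between the two members.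

What follows is electronic energy at ωB97M-V/def2-TZVP on geometries from B3LYP-D3(BJ)/def2-SVP in the gas phase wherever nothing else is named, with each barrier counted from the separated molecules. The members are compared by their endo transition states, and the exo ones are left out. On the ranking of the two barriers, the blind forecast that the trifluoromethyl member would have the lower barrier holds: the barrier in electronic energy above the separated molecules at ωB97M-V/def2-TZVP//B3LYP-D3(BJ)/def2-SVP in the gas phase for the trifluoromethyl member, 15.0 kcal/mol, is lower than that for the chloro member, 19.5 kcal/mol. The blind forecast of 1.5 kcal/mol for the gap by which the trifluoromethyl member would lie below the other, both barriers taken in electronic energy above the separated molecules at ωB97M-V/def2-TZVP//B3LYP-D3(BJ)/def2-SVP in the gas phase, came out 3.0 kcal/mol too small. Across the pair, the barrier in electronic energy above the separated molecules at ωB97M-V/def2-TZVP//B3LYP-D3(BJ)/def2-SVP in the gas phase of the chloro member lies 4.5 kcal/mol above that of the trifluoromethyl member.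

Now I look at each transition state, one bond at a time. The change sits on C3. The bond to ask about now is C2-C3. I want its length and its progress. C2-C3 at the transition state of the trifluoromethyl member, 1.94 Å, is longer than that bond at the transition state of the chloro member, 1.87 Å. By bond order is meant the Wiberg bond order in the IAO basis, at B3LYP-D3(BJ)/def2-SVP. C2-C3 has made 56% of its change in bond order at the transition state of the trifluoromethyl member, and C2-C3 has made 61% of its change in bond order at the transition state of the chloro member.

Now the other new bond, C4-C5, on the carbon that bears the aldehyde. C4-C5 at the transition state of the chloro member, 2.54 Å, is longer than that bond at the transition state of the trifluoromethyl member, 2.46 Å. The share of its change in bond order that C4-C5 has made at the transition state of the trifluoromethyl member, 28%, and that at the transition state of the chloro member, 26%, are about the same.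

I set the two bonds against each other inside each member. At the transition state of the trifluoromethyl member, C2-C3 is further along than C4-C5. At the transition state of the chloro member, C4-C5 is less advanced than C2-C3. Where on the path do these saddle points stand? The transition state is central in both members.

Then the end of the step. Each product keeps the oxygen between C2 and C4, now as a bridge across a ring of six carbons. The reaction energy in electronic energy between the separate, relaxed molecules of the two sides at ωB97M-V/def2-TZVP//B3LYP-D3(BJ)/def2-SVP in the gas phase for the chloro member, -14.2 kcal/mol, is higher than that for the trifluoromethyl member, -18.1 kcal/mol.

One more energy check, on the geometries' own level: the barrier in electronic energy above the separated molecules at B3LYP-D3(BJ)/def2-SVP in the gas phase for the trifluoromethyl member, 9.9 kcal/mol, is lower than that for the chloro member, 15.0 kcal/mol.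

Does the C4-C5 distance at the transition state go along with the barrier here?

In this pair the lower barrier in electronic energy above the separated molecules at ωB97M-V/def2-TZVP//B3LYP-D3(BJ)/def2-SVP in the gas phase goes with the shorter C4-C5 distance at the transition state.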